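Notes for later, on this step: `Fc1cccc([N:7]=[N+:5]=[N-:8])c1.COC(=O)C[C:2]#[CH:9]>>COC(=O)C[c:2]1[n:7](-c2cccc(F)c2)[n:5][n:8][cH:9]1`. Looking at these structures, the forecaster judged that neither molecule would be strongly activated.

As drawn, from left to right, this step is a 1,3-dipolar cycloaddition of an azide to an alkyne. Partner A is `[N-:8]=[N+:5]=[N:7]c1cccc(F)c1`, which bears N5, N7 and N8, and partner B is `[CH:9]#[C:2]CC(=O)OC`, which bears C2 and C9. N7 carries the aryl ring with its fluorine, and N8 is the terminal nitrogen. C2 carries the methylene group with the ester group behind it, and C9 is the terminal carbon with its hydrogen. Two bonds form, N7-C2 and N8-C9, and the product is a five-membered ring with N5 between N7 and N8.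

The forecaster expected only a mild inductive pull from the ester group, since a methylene stands between it and the triple bond. It reasoned that the aryl ring with its fluorine would not lower the barrier much. The forecaster inferred its barrier from that lack of activation. The forecaster argued that N8 should be the most reactive end of partner A and that C9 should be the least hindered end of partner B. It expected N8-C9 to be the shorter forming bond, with N7-C2 the longer of the two. It assumed that both partners would have bent appreciably at the transition state. The forecaster pictured a central transition state, midway along the path.

Now to the calculation. The path runs in one stage, and the saddle point has a single imaginary frequency of 426i cm-1. Next, what moves along that mode. Of the stretching of the two forming bonds in the imaginary mode, N7-C2 makes up 32%; of the stretching of the two forming bonds in the imaginary mode, N8-C9 makes up 68%.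

Start with the geometry of the new bonds. The optimised structure has N7-C2 at 2.29 Å at the transition state. The forecast of 2.25 Å for N7-C2 came out 0.04 Å too short, which counts as a hit. On the other end of the ring sits N8-C9 at 2.07 Å; the forecast of 2.15 Å for N8-C9 came out 0.08 Å too long, which counts as a hit. For scale, the path ends with N7-C2 at 1.37 Å at the product end of the path and N8-C9 at 1.36 Å.

One note on conventions before going on: charges are IAO charges and bond orders are Wiberg bond orders in the IAO basis, at B3LYP-D3(BJ)/def2-SVP. The two forming bonds carry a bond order of 0.24 for N7-C2 at the transition state and a bond order of 0.35 for N8-C9. Inside the partners, the bonds stand at a bond order of 1.41 for N7-N5, a bond order of 2.11 for N5-N8 and a bond order of 2.51 for C2-C9. Then the progress of each forming bond. N7-C2 has made 20% of its change in bond order, and N8-C9 has made 26% of its change in bond order. On average the two forming bonds stand at 23% of their change in bond order; the blind forecast that the transition state would be central does not hold: the saddle point is early.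

Energies from here on: energies are given in enthalpy at ωB97X-D/def2-TZVP//B3LYP-D3(BJ)/def2-SVP in the gas phase and a barrier is counted from the complex of the two partners, unless something else is named. On the frontier orbitals, the gap from the HOMO of partner B to the LUMO of partner A at B3LYP-D3(BJ)/def2-SVP, 5.9 eV, is smaller than the gap from the HOMO of partner A to the LUMO of partner B at B3LYP-D3(BJ)/def2-SVP, 6.6 eV. Then the cost of reshaping the partners. The electronic distortion energy of partner A at B3LYP-D3(BJ)/def2-SVP in the gas phase, 19.8 kcal/mol, is larger than that of partner B, 8.9 kcal/mol. For the balance of those costs, the 19.8 kcal/mol of electronic energy to distort partner A, the 8.9 kcal/mol of electronic energy to distort partner B and the electronic interaction energy of -18.5 kcal/mol between them add up to the barrier of 10.2 kcal/mol in electronic energy above the separated molecules at B3LYP-D3(BJ)/def2-SVP in the gas phase. Across the whole step the calculation gives a reaction energy that comes to -62.5 kcal/mol between the minima at the two ends of the path, in enthalpy at ωB97X-D/def2-TZVP//B3LYP-D3(BJ)/def2-SVP in the gas phase. The climb itself comes out as a 24.6 kcal/mol barrier above the complex of the two partners, in enthalpy at ωB97X-D/def2-TZVP//B3LYP-D3(BJ)/def2-SVP in the gas phase. The blind forecast of 27.0 kcal/mol for the barrier in enthalpy above the complex of the two partners at ωB97X-D/def2-TZVP//B3LYP-D3(BJ)/def2-SVP in the gas phase came out 2.4 kcal/mol too high.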